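Groups at the reacting atoms, straight from the drawing: `C[N+:6](C)([CH2:7][C:3](C1CCC1)=[CH2:9])[O-:8]>>C[N:6](C)[O:8][CH2:9][C:3](C1CCC1)=[CH2:7]`. The step drawn here, read from left to right, is a [2,3]-Meisenheimer rearrangement of an allylic amine oxide. On the left, N6 carries two methyl groups, O8 and the methylene carbon C7, with a formal plus charge on N6 and a formal minus charge on O8. C7 is joined to C3, and C3 bears a cyclobutyl group and a double bond to the terminal methylene carbon C9. The cyclobutyl group is a saturated ring of four carbons, attached to C3 through one ring carbon. Two drawn bonds change at the heteroatoms: C7-N6 breaks and C9-O8 forms. In the carbon chain, C3-C7 rises to a double bond and C9-C3 drops to a single bond. On the right, C7 is the terminal methylene carbon and C9 is a methylene carbon bonded to O8. The product is a neutral hydroxylamine ether: O8 links N6 to C9, N6 has its two methyl groups, and neither atom has a formal charge.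

Nothing was optimised in a solvent model: the gas-phase geometries are kept, and the energy in such a model is computed on them as they are; the zero of every barrier is the reactant at its lowest located minimum; all barriers rest on electronic energies from B3LYP-D3(BJ)/def2-SVP. This step's barrier stands at 14.7 kcal/mol in the gas phase and at 17.0 kcal/mol in a conductor-like polarizable continuum model of toluene, and the shift is +2.3 kcal/mol. In the class as counted, 45 steps, the same change of medium shifts the barrier by +2.4 kcal/mol in the median, and by +1.0 kcal/mol to +3.2 kcal/mol in eight of ten; this step, itself counted, lies within that span. Turning to a further step of this class, the barrier in the gas phase plus 2.4 kcal/mol serves as the estimate of the one in the conductor-like model of toluene, in most cases within 1.4 kcal/mol, the span's greatest distance from the median; the margin is on the shift alone, not on how true the continuum model is; at 1.4 kcal/mol the margin is over half of the median's 2.4 kcal/mol: the rule says which way the barrier shifts rather than how far. For the step at hand, 14.7 kcal/mol plus 2.4 kcal/mol gives 17.1 kcal/mol, and the calculation in the conductor-like model of toluene has 17.0 kcal/mol; the gap, 0.1 kcal/mol, lies inside the margin; the barrier in the gas phase, left as it is, lies 2.3 kcal/mol from the value computed in the conductor-like model of toluene.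

How often such an estimate holds was counted on some computed cases of the class; for further cases it may hold less often.

With the geometries unchanged, a better level, ωB97M-V/def2-TZVP, gives this step a gas-phase barrier of 25.2 kcal/mol.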